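In `C1CC(S[C:1]([O:7][CH2:4][CH:9]=[CH2:8])=[S:6])C1` the carbon C1 bears three heteroatoms: the doubly bonded sulfur S6, the singly bonded oxygen O7, and another sulfur that joins it to a cyclobutane ring. O7 carries an allyl chain: the methylene carbon C4, then the methine carbon C9, then the terminal methylene carbon C8, with the double bond between C9 and C8. The step is drawn as `C1CC(S[C:1]([O:7][CH2:4][CH:9]=[CH2:8])=[S:6])C1>>C1CC(S[C:1](=[O:7])[S:6][CH2:8][CH:9]=[CH2:4])C1`. The step drawn here, read from left to right, is a concerted [3,3] rearrangement of an O-allylic thiono compound to the S-allylic thiolo compound. S6-C8 forms, joining the sulfur on C1 to the terminal alkene carbon of the chain, and O7-C4 breaks, detaching the chain from oxygen. Around C1, the bond C1-O7 rises to a double bond and S6-C1 drops to a single bond. Along the chain, C4-C9 rises to a double bond and C9-C8 drops to a single bond. In the product `[CH2:4]=[CH:9][CH2:8][S:6][C:1](=[O:7])SC1CCC1`, C1 is a carbonyl carbon with O7 as its oxygen, S6 bears the allyl chain through C8, and C4 is the new terminal methylene carbon. Barriers from the reactant at its lowest located minimum, in electronic energy, in the gas phase, on geometries optimised at B3LYP-D3(BJ)/def2-SVP. This step's numbers are for its boat transition state. Between M06-2X/def2-TZVP and ωB97M-V/def2-TZVP this step's barrier moves by -1.3 kcal/mol: from 32.5 kcal/mol to 31.2 kcal/mol. Of its class 201 steps are computed alike: for them that move has a median of -1.1 kcal/mol, and eight of ten lie between -1.5 kcal/mol and -0.6 kcal/mol: this step lies inside that span. The rule to carry over to a next step of this class computed alike: barrier at M06-2X/def2-TZVP plus the class's median gives the barrier at ωB97M-V/def2-TZVP, within 0.5 kcal/mol for eight of ten or more of the steps counted. For this step the sum of 32.5 kcal/mol and the median is 31.4 kcal/mol; the barrier at ωB97M-V/def2-TZVP is 31.2 kcal/mol, 0.2 kcal/mol away, within the allowance; without the median the distance is 1.3 kcal/mol. This step does not belong to the 201 steps counted.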